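`C[C@:8]1([C:3](=O)c2ccccc2F)[CH:7]=[CH:5][CH:4]=[CH:6]1`

Which bonds have to be made and broken at C3, the carbonyl carbon? Read them off the reaction as drawn: `C[C@:8]1([C:3](=O)c2ccccc2F)[CH:7]=[CH:5][CH:4]=[CH:6]1>>C[C:8]1=[CH:6][CH:4]=[CH:5][C@@H:7]1[C:3](=O)c1ccccc1F`. The step drawn here, read from left to right, is a [1,5]-sigmatropic shift of an acyl group around a cyclopentadiene ring.

You start from a five-membered carbon ring. C8 is its one saturated ring atom, and it carries two groups: a methyl group and the acyl group. The carbonyl carbon of that acyl group is C3, and C3 also bears a phenyl ring with a fluorine ortho to the carbonyl. What are the neighbours of C8 in the ring? They are C7 and C6, and each of these is a ring carbon with one hydrogen. The two ring double bonds are C7-C5 and C4-C6, and the single bond C5-C4 joins them.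

So what happens at C3? C3-C8 breaks and C3-C7 forms, and the acyl group now stands on C7, the ring neighbour of its old position. C3 keeps its oxygen and its fluorinated phenyl ring throughout. What has to change in the ring? C7-C5 drops to a single bond and C4-C6 drops to a single bond, while C8-C6 rises to a double bond and C5-C4 rises to a double bond.

The product is again a five-membered ring, with its double bonds in new places. Its saturated ring atom is now C7, which bears the acyl group and its hydrogen, and the methyl group sits on C8, now a ring alkene carbon. C7 in the product is drawn as a stereocentre; C8 in the reactant is not one, and has a stereo mark only because the labels tell its two identical ring branches apart.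

On geometries from B3LYP-D3(BJ)/def2-SVP throughout: electronic energies in the gas phase, with barriers from the reactant at its lowest located minimum. 18.3 kcal/mol at M06-2X/def2-TZVP, 20.2 kcal/mol at ωB97M-V/def2-TZVP: this step's barrier moves by +1.9 kcal/mol between the two. Eight of ten of the 136 steps of its class computed alike show a move between +1.2 kcal/mol and +1.9 kcal/mol, with a median of +1.6 kcal/mol: this step lies at the upper edge of that span. For a next step of this class computed alike: add the class's median to the barrier at M06-2X/def2-TZVP and allow for 0.4 kcal/mol: in eight of ten or more of these steps the sum lay that near the barrier at ωB97M-V/def2-TZVP. For this step too the sum came within the allowance: 19.9 kcal/mol, 0.3 kcal/mol from its barrier at ωB97M-V/def2-TZVP; with nothing added the two barriers lie 1.9 kcal/mol apart; this step is one of the 136 steps counted.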